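A: We start at the reactant end of the path, with the reaction as drawn: `[OH+]=C([CH:6]=[CH2:4])/[C:8](Cl)=[CH:9]/F>>OC1=[C:8](Cl)[C@@H:9](F)[CH2:4][CH+:6]1`. On the left stands a single cation. A central carbon carries a protonated carbonyl oxygen, and the formal positive charge is drawn on that oxygen.

B: What hangs on the central carbon?

A: Two arms. One is a vinyl group, C6 joined to the terminal C4 by a double bond. The other is a substituted alkene: C8 bears chlorine and is joined by a double bond to C9, which bears fluorine and one hydrogen. The open carbon chain runs C4, C6, the central carbon, C8, C9.

B: And on the right?

A: A hydroxyl group on the former carbonyl carbon, a double bond from that carbon to C8, and the formal positive charge drawn on C6. The ring drawn there has five carbons.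

B: Which bonds have to change to get there?

A: C4-C9 forms, and it is the one new bond. C4-C6 drops to a single bond, and C8-C9 drops to a single bond. The step drawn here, read from left to right, is a Nazarov cyclisation.

B: On what terms do we read the path?

A: The level is B3LYP-D3(BJ)/def2-SVP in the gas phase and the energies are given in electronic energy, unless something else is named; a barrier is counted from the minimum at the reactant end of the path. The bond orders are of Wiberg's kind, in the IAO basis and the charges are IAO charges.

B: Take C4 and C9, the atoms of the new bond. How far apart do they stand at a point on the climb?

A: At 23% of the stretch of the path in which the bonds change the electronic energy at B3LYP-D3(BJ)/def2-SVP in the gas phase is 11.2 kcal/mol above the minimum at the reactant end of the path, with C4-C9 at 2.49 Å (bond order 0.14).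

B: Where does the transition state lie?

A: The transition state lies at 55% of the stretch of the path in which the bonds change.

B: And how far has the bond change come there?

A: Judged by how far the bond change has come at the transition state, 40% (under 40% early, over 60% late), the transition state is central; the per cent of the stretch says where it lies on the way, which is another measure. Along the path the bonds change in one stage.

B: How high is the barrier?

A: The calculation gives a 16.4 kcal/mol barrier in electronic energy above the minimum at the reactant end of the path at B3LYP-D3(BJ)/def2-SVP in the gas phase. Beside it stands a 16.3 kcal/mol barrier in electronic energy above the minimum at the reactant end of the path at ωB97M-V/def2-TZVP//B3LYP-D3(BJ)/def2-SVP in the gas phase.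

B: And C4 and C9 at that point?

A: At 55% of the stretch of the path in which the bonds change the electronic energy at B3LYP-D3(BJ)/def2-SVP in the gas phase is 16.4 kcal/mol above the minimum at the reactant end of the path, with C4-C9 at 2.12 Å (bond order 0.40). The point at 55% of that stretch is not the path's end: its energy stands 18.5 kcal/mol above the minimum at the product end of the path. The step has a -2.1 kcal/mol reaction energy in electronic energy between the minima at the two ends of the path at B3LYP-D3(BJ)/def2-SVP in the gas phase.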